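An oxygen that changes ends: that is the opening thought on seeing `C/[CH:9]=[CH:1]\[CH2:4][O:6]O>>C[CH:9]([O:6]O)[CH:1]=[CH2:4]`. Read off the drawing, C9 carries the methyl group, C1 is the middle carbon of the three-carbon frame, and C4 is the methylene end that holds O6 with its second oxygen. C4-O6 breaks and C9-O6 forms, while C1-C9 drops to a single bond and C4-C1 rises to a double bond.

How hard should such a shift be? The forecaster reasoned that the same oxygen must leave one terminus and attach to the other in a single step. The forecaster judged that such a concerted shift would be no orbital-favoured pericyclic process. The forecaster pictured O6 roughly above C1 in a tight bridged arrangement and partially bonded to both ends. That arrangement should bend the allyl unit and should overlap poorly. The forecaster concluded that the barrier should stand above that of a typical allowed sigmatropic shift.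

Where on the path should the transition state stand? The forecaster argued that the methyl group on C9 should give the new bond a somewhat better stabilized carbon. It reasoned that this should roughly cancel against the trade of an internal alkene for a terminal one. The transition state should therefore sit near the middle of the path, neither clearly early nor clearly late.

How long should the two partial bonds be? In a central, bridged transition state both would be long and alike in length. The forecaster expected the forming bond C9-O6 to be slightly the longer of the two, since approaching the methyl-bearing carbon should carry a slight cost.

How high is the climb? What follows is electronic energy at M06-2X/def2-TZVP on geometries from B3LYP-D3(BJ)/def2-SVP in the gas phase wherever nothing else is named, with each barrier counted from the minimum at the reactant end of the path. The step carries a -1.9 kcal/mol reaction energy in electronic energy between the minima at the two ends of the path at M06-2X/def2-TZVP//B3LYP-D3(BJ)/def2-SVP in the gas phase. The saddle point itself comes out with a barrier of 61.9 kcal/mol in electronic energy above the minimum at the reactant end of the path at M06-2X/def2-TZVP//B3LYP-D3(BJ)/def2-SVP in the gas phase. The blind forecast of 40.0 kcal/mol for the barrier in electronic energy above the minimum at the reactant end of the path at M06-2X/def2-TZVP//B3LYP-D3(BJ)/def2-SVP in the gas phase lies 21.9 kcal/mol under the calculated value.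

What does the saddle point look like? The reacting atoms there form a ring of four atoms, and the optimised structure has a single imaginary frequency of 276i cm-1. Take the bond that breaks. The reactant has C4-O6 measuring 1.42 Å at the reactant end of the path, and the saddle point has C4-O6 measuring 2.19 Å at the transition state. The forecast of 2.05 Å for C4-O6 is 0.14 Å shorter than the calculated value and counts as a hit.

Then comes the bond that forms. The product has C9-O6 measuring 1.42 Å at the product end of the path, and the saddle point has C9-O6 measuring 2.24 Å at the transition state. The forecast of 2.10 Å for C9-O6 is 0.14 Å shorter than the calculated value and counts as a hit. Set side by side, C9-O6 at the transition state, 2.24 Å, is longer than C4-O6, 2.19 Å.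

Charges are IAO charges and bond orders are Wiberg bond orders in the IAO basis, at B3LYP-D3(BJ)/def2-SVP. Where does the charge go? The migrating oxygen has a charge of -0.23 e on O6 at the reactant end of the path and a charge of -0.34 e on O6 at the transition state. The carbon it leaves has a charge of -0.03 e on C4 at the reactant end of the path and a charge of -0.16 e on C4 at the transition state. The carbon it reaches has a charge of -0.10 e on C9 at the reactant end of the path and a charge of 0.00 e on C9 at the transition state.

How far have the bonds come? The saddle point has a bond order of 0.35 for C9-O6 and a bond order of 0.39 for C4-O6. Within the carbon frame stand a bond order of 1.45 for C1-C9 and a bond order of 1.48 for C4-C1. C9-O6 has made 36% of its change in bond order, and C4-O6 has made 59% of its change in bond order. On average the two forming and breaking bonds stand at 47% of their change in bond order. Along the path the bonds change in one stage, and along the path C4-O6 changes before C9-O6. As to the place of the transition state on the path, the blind forecast that the transition state would be central holds: the transition state is central.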